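Study note, keep for later. In `C[C:1](=[CH2:8])[C:4](F)=[CH2:5]` a methyl group sits on C1 and a fluorine on C4, and each of those carbons carries a methylene end by a double bond: C8 on C1, C5 on C4. In `Clc1ccc(C[CH:2]=[O:7])cc1` the carbonyl carbon C2 holds a hydrogen and a methylene joined to a chlorophenyl ring, and O7 is the carbonyl oxygen. The step as drawn: `C[C:1](=[CH2:8])[C:4](F)=[CH2:5].Clc1ccc(C[CH:2]=[O:7])cc1>>C[C:1]1=[C:4](F)[CH2:5][C@H:2](Cc2ccc(Cl)cc2)[O:7][CH2:8]1`. As drawn, from left to right, this step is a hetero-Diels-Alder reaction of a diene with a heterodienophile. Two bonds form, C5-C2 and C8-O7. C4-C1 rises to a double bond, while C5-C4, C1-C8 and C2-O7 each drop to a single bond. At the saddle point the reacting atoms form a ring of six atoms, and the shape is exo. The saddle point and the minima on both sides were optimised at B3LYP-D3(BJ)/def2-SVP; each other level here is a single point on those geometries.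

How high is the barrier, and how much energy does the step release? How far do those numbers differ from level to level?

Here the level is B3LYP-D3(BJ)/def2-SVP in the gas phase, energies are told in electronic energy and a barrier is measured from the separated molecules, save where something else is named. The geometry's own level puts the step at a 17.2 kcal/mol barrier at B3LYP-D3(BJ)/def2-SVP in the gas phase, in electronic energy, above the separated molecules. Next to that barrier stands a -29.7 kcal/mol reaction energy at B3LYP-D3(BJ)/def2-SVP in the gas phase, in electronic energy, between the separate, relaxed molecules of the two sides.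

Now the single points, one functional at a time. The same basis set under another functional brings a 15.1 kcal/mol barrier at PBE0-D3(BJ)/def2-SVP//B3LYP-D3(BJ)/def2-SVP in the gas phase, in electronic energy, above the separated molecules. Beside it comes a -38.3 kcal/mol reaction energy at PBE0-D3(BJ)/def2-SVP//B3LYP-D3(BJ)/def2-SVP in the gas phase, in electronic energy, between the separate, relaxed molecules of the two sides. With B3LYP-D3(BJ)/def2-SVP as the reference, PBE0-D3(BJ)/def2-SVP//B3LYP-D3(BJ)/def2-SVP gives a barrier, counted from the separated molecules, that is 2.1 kcal/mol lower, in electronic energy in the gas phase.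

Keeping that functional and taking the next basis set, the calculation has an 18.2 kcal/mol barrier at PBE0-D3(BJ)/def2-TZVP//B3LYP-D3(BJ)/def2-SVP in the gas phase, in electronic energy, above the separated molecules. The step itself carries a -32.8 kcal/mol reaction energy at PBE0-D3(BJ)/def2-TZVP//B3LYP-D3(BJ)/def2-SVP in the gas phase, in electronic energy, between the separate, relaxed molecules of the two sides. With B3LYP-D3(BJ)/def2-SVP as the reference, PBE0-D3(BJ)/def2-TZVP//B3LYP-D3(BJ)/def2-SVP moves the barrier, counted from the separated molecules, by no more than 1.0 kcal/mol, in electronic energy in the gas phase: the two values count as about the same.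

A new functional now, with two basis sets in turn. The first of them yields a 22.4 kcal/mol barrier at ωB97X-D/6-311+G(d,p)//B3LYP-D3(BJ)/def2-SVP in the gas phase, in electronic energy, above the separated molecules. Alongside stands a -29.7 kcal/mol reaction energy at ωB97X-D/6-311+G(d,p)//B3LYP-D3(BJ)/def2-SVP in the gas phase, in electronic energy, between the separate, relaxed molecules of the two sides. With B3LYP-D3(BJ)/def2-SVP as the reference, ωB97X-D/6-311+G(d,p)//B3LYP-D3(BJ)/def2-SVP gives a barrier, counted from the separated molecules, that is 5.2 kcal/mol higher, in electronic energy in the gas phase.

The second basis set yields a 24.0 kcal/mol barrier at ωB97X-D/def2-TZVP//B3LYP-D3(BJ)/def2-SVP in the gas phase, in electronic energy, above the separated molecules. For the step as a whole there is a -28.6 kcal/mol reaction energy at ωB97X-D/def2-TZVP//B3LYP-D3(BJ)/def2-SVP in the gas phase, in electronic energy, between the separate, relaxed molecules of the two sides. With B3LYP-D3(BJ)/def2-SVP as the reference, ωB97X-D/def2-TZVP//B3LYP-D3(BJ)/def2-SVP gives a barrier, counted from the separated molecules, that is 6.8 kcal/mol higher, in electronic energy in the gas phase.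

Last comes a further functional, with a 22.6 kcal/mol barrier at M06-2X/6-311+G(d,p)//B3LYP-D3(BJ)/def2-SVP in the gas phase, in electronic energy, above the separated molecules. Its partner number is a -30.5 kcal/mol reaction energy at M06-2X/6-311+G(d,p)//B3LYP-D3(BJ)/def2-SVP in the gas phase, in electronic energy, between the separate, relaxed molecules of the two sides. With B3LYP-D3(BJ)/def2-SVP as the reference, M06-2X/6-311+G(d,p)//B3LYP-D3(BJ)/def2-SVP gives a barrier, counted from the separated molecules, that is 5.4 kcal/mol higher, in electronic energy in the gas phase.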